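Look at which groups sit on the reacting atoms in this reaction: `C[C:3]#[N+:9][CH-:5][C:2](Oc1ccccc1)=[CH2:7]>>C[C:3]1=[N:9][CH:5]=[C:2](Oc2ccccc2)[CH2:7]1`. As drawn, from left to right, this step is a 1,5-electrocyclisation of a C-vinyl nitrile ylide.

Start on the left of the reactant. C3 carries a methyl group and is joined by a triple bond to N9. That nitrogen bears the formal positive charge, and its other neighbour is C5. What does C5 carry? It has one hydrogen, the formal negative charge and a bond onward to C2. C2 is an alkene carbon with a phenoxy group on it, an oxygen with a phenyl ring beyond, and it is joined by a double bond to C7. C7 is a methylene end, with two hydrogens on it.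

Now read along the chain: C3, N9, C5, C2, C7. That makes five atoms in a row, with the methyl-bearing carbon at one end and the methylene carbon at the other. Which atoms have to meet? The two ends, C3 and C7. C3-C7 is the new bond, and no bond breaks as the structures are drawn. What happens to the bonds between those ends? C3-N9 drops to a double bond, C2-C7 drops to a single bond, and C5-C2 rises to a double bond.

What do you have in the product? It is a five-membered ring, drawn with no formal charges. In that ring, C3 bears the methyl group, C7 two hydrogens, C2 the phenoxy group and C5 one hydrogen.

Electronic energies in the gas phase, barriers from the reactant at its lowest located minimum; both levels on geometries from B3LYP-D3(BJ)/def2-SVP. -2.6 kcal/mol: by so much this step's barrier moves from M06-2X/def2-TZVP, 14.0 kcal/mol, to ωB97M-V/def2-TZVP, 11.4 kcal/mol. Eight of ten of the 66 steps of its class computed alike show a move between -3.2 kcal/mol and -2.6 kcal/mol, with a median of -2.8 kcal/mol: this step lies at the upper edge of that span. For a next step of this class computed alike: add the class's median to the barrier at M06-2X/def2-TZVP and allow for 0.4 kcal/mol: in eight of ten or more of these steps the sum lay that near the barrier at ωB97M-V/def2-TZVP. For this step the sum is 11.2 kcal/mol and the barrier at ωB97M-V/def2-TZVP 11.4 kcal/mol: 0.2 kcal/mol apart, within the allowance; with nothing added the two barriers lie 2.6 kcal/mol apart; this step is itself among the 66 steps counted.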